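Which end of the triple bond ends up on the negative ring nitrogen? I start from the two molecules. The first is `O=C1CC[N+:5](=[CH2:7])[N-:9]1`. Its ring has five atoms, among them a carbonyl carbon and two nitrogens bonded to each other. N5 carries the positive charge and a double bond to the methylene carbon C7. N9 carries the negative charge. C7, N5 and N9 make a chain of three atoms, with C7 and N9 at its ends.

The second molecule is `FC(F)(F)OC[C:8]#[CH:3]`. The triple bond lies between C3 and C8. C3 carries a hydrogen. C8 carries the side chain: a methylene, an oxygen, then the trifluoromethyl group.

Two ends meet two carbons. That gives two pairings, and I write both out. One is the substituted carbon at nitrogen path: `O=C1CC[N+:5](=[CH2:7])[N-:9]1.FC(F)(F)OC[C:8]#[CH:3]>>O=C1CC[N:5]2[CH2:7][CH:3]=[C:8](COC(F)(F)F)[N:9]12`. Here C7-C3 forms and N9-C8 forms. The other is the substituted carbon at carbon path: `O=C1CC[N+:5](=[CH2:7])[N-:9]1.FC(F)(F)OC[C:8]#[CH:3]>>O=C1CC[N:5]2[CH2:7][C:8](COC(F)(F)F)=[CH:3][N:9]12`. Here C7-C8 forms and N9-C3 forms.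

Each path makes its two bonds in one reaction step. Either way a second ring of five atoms appears, and it shares the nitrogen-nitrogen bond with the first ring. C7-N5 drops to a single bond. The triple bond ends as a double bond. The two products have the same ring skeleton. They differ in where the side chain stands: on the carbon bonded to N9 in one, on the carbon bonded to C7 in the other.

I will track the new bonds by length and by bond order. By bond order is meant the Wiberg bond order in the IAO basis, at B3LYP-D3(BJ)/def2-SVP. Now the open questions. How long is each new bond at each transition state? How far has each come? How high is each barrier, and can the two paths be told apart?

I take the substituted carbon at nitrogen path first. Its optimised structure has 2.16 Å for C7-C3 and 2.37 Å for N9-C8 at the transition state of the substituted carbon at nitrogen path. Bond order comes next for these two bonds. In the calculation, C7-C3 has made 34% of its change in bond order, and N9-C8 has made 20% of its change in bond order. I note both figures and move on.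

The other pairing gets the same two questions. The computed saddle point of the substituted carbon at carbon path has 2.28 Å for C7-C8 and 2.16 Å for N9-C3 at the transition state of the substituted carbon at carbon path. Here C7-C8 has made 29% of its change in bond order, and N9-C3 has made 27% of its change in bond order.

The geometry is done for both paths. Now I turn to energy. What follows is electronic energy at ωB97M-V/def2-TZVP on geometries from B3LYP-D3(BJ)/def2-SVP in the gas phase, with each barrier counted from the separated molecules, wherever nothing else is named. I set the two barriers side by side: the barrier in electronic energy above the separated molecules at ωB97M-V/def2-TZVP//B3LYP-D3(BJ)/def2-SVP in the gas phase on the substituted carbon at carbon path, 6.4 kcal/mol, and that on the substituted carbon at nitrogen path, 5.7 kcal/mol, are about the same. The gap is the next thing I pin down. The barrier in electronic energy above the separated molecules at ωB97M-V/def2-TZVP//B3LYP-D3(BJ)/def2-SVP in the gas phase of the substituted carbon at nitrogen path and that of the substituted carbon at carbon path lie 0.7 kcal/mol apart, which counts as about the same.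

Back to my opening question, the end of the triple bond that goes to N9. Here the substituted carbon at nitrogen path and the substituted carbon at carbon path lie too close to name a winner.

Next I ask what the two saddle points look like as points on their paths. Where do they stand between the separated molecules and the products? The transition state is early in both paths. How do the two new bonds of the second pairing stand against each other? At the transition state of the substituted carbon at carbon path, C7-C8 and N9-C3 are about equally far along.

The far end of each path is still open. What do the two products come to? The reaction energy in electronic energy between the separate, relaxed molecules of the two sides at ωB97M-V/def2-TZVP//B3LYP-D3(BJ)/def2-SVP in the gas phase on the substituted carbon at carbon path, -62.2 kcal/mol, and that on the substituted carbon at nitrogen path, -62.4 kcal/mol, are about the same.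

One check remains, on the barriers from the energies of the geometry calculation itself. The barrier in electronic energy above the separated molecules at B3LYP-D3(BJ)/def2-SVP in the gas phase on the substituted carbon at nitrogen path, -0.1 kcal/mol, is lower than that on the substituted carbon at carbon path, 1.5 kcal/mol.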